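The forecaster could see the structures and the bonds that change; it could see no number of the calculation. The reaction as drawn is `COc1cc(-c2cn(CC(=O)N[c:5]3c(F)c(F)c[cH:4][cH:8]3)nn2)ccc1-n1cnc(C)c1.[CH3:9]>>COc1cc(-c2cn(CC(=O)N[C:5]3=C(F)C(F)=C[CH:4][C@H:8]3[CH3:9])nn2)ccc1-n1cnc(C)c1`. As drawn, the step is an addition of a small carbon radical to a carbon of a six-membered aromatic ring. The attacked carbon C8 is a ring carbon bearing hydrogen, bonded to C4 and to C5, and C5 bears the amide nitrogen. The other neighbour of C5 bears fluorine, and so does the next ring carbon. One bond forms, C8-C9, and none breaks. In the product as drawn, C8 bears both hydrogen and the methyl group, C8-C4 and C5-C8 are single bonds, and the unpaired electron is drawn on C4.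

The forecaster reasoned that the addition would give up part of the ring's aromatic stabilisation. It expected the developing carbon-carbon bond to offset this cost early. The forecaster thought that spin at C5 would be stabilised by the nitrogen lone pair. The fluorinated ring should help the nearly neutral methyl radical slightly. The forecaster inferred an electronic barrier slightly below that of plain benzene. The free-energy barrier would be dominated by the entropy penalty of joining a small radical to a large molecule. A clearly exothermic step should have an early transition state with a long forming bond. The forecaster judged that the slight activation of this ring would stretch that bond a little further.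

The zero is the separated molecules, the scale gas-phase free energy (298 K, 1 atm, low modes after Grimme), unless said otherwise. OrbMol v2, a neural network potential, gave the geometries and energies.

Addition at C8 comes with a barrier that comes to 19.2 kcal/mol. The blind forecast of 17.5 kcal/mol for the barrier proved 1.7 kcal/mol too low. The step as a whole has a reaction energy of -3.3 kcal/mol between the separate, relaxed molecules of the two sides. Only one starting conformer was followed.

Now the geometry around C8. The ring bond to C4 shows C8-C4 at 1.39 Å at the reactant end of the path, C8-C4 at 1.41 Å at the transition state and C8-C4 at 1.50 Å at the product end of the path. The ring bond to C5 shows C5-C8 at 1.39 Å at the reactant end of the path, C5-C8 at 1.42 Å at the transition state and C5-C8 at 1.50 Å at the product end of the path. The new bond appears with C8-C9 at 1.54 Å at the product end of the path. The saddle point itself has C8-C9 at 2.17 Å at the transition state, and the forecast of 2.28 Å for C8-C9 proved 0.11 Å too long. The potential was trained to reproduce ωB97M-V/def2-TZVPD results. A fit to DFT on like steps raised the energy of the separated reactants by four tenths of a kcal/mol.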